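Study notes on this step: `Fc1cc[c:2]([N:4]=[N+:6]=[N-:7])[n:3]c1>>Fc1cc[c:2]2[n:4][n:6][n:7][n:3]2c1`.

On seeing the structures, the forecaster thought that the ring nitrogen N3 would attack the terminal azide nitrogen N7. As drawn, from left to right, this step is an azide-tetrazole ring closure.

Reading the drawing comes next. The azide chain of N4, N6 and N7 hangs on C2, and N3 is the ring atom bonded to C2. Fluorine sits on the ring carbon para to C2. As drawn, N6 carries a formal positive charge and N7 a formal negative one, with a double bond on each side of N6. N3-N7 is the new bond, and it closes a ring through C2, N4 and N6. Counting the drawn product, a five-membered ring is fused to the six-membered one, and no formal charges remain. Both ends of the new bond belong to one molecule, so one molecule goes in and one comes out.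

The forecaster pictured the azide bending from a nearly linear shape into a cis arrangement that puts N7 near N3. It reasoned that this bending would cost energy before the new bond paid anything back. The forecaster argued that N3 would be a weak nucleophile. The forecaster reasoned that the fluorine would withdraw electron density by induction from the ring and from N3. That pull should make N3 a little less willing to donate into N7 and should raise the barrier slightly. The forecaster concluded that the barrier would be moderate.

The forecaster pictured a concerted closure with the pi reorganisation and the sigma bond formation both partly advanced. N3-N7 should then be contracted from its separation in the bent reactant yet still clearly longer than the finished bond. The forecaster judged that this would place the transition state centrally on the path, neither reactant-like nor product-like.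

Now the calculation. What follows is electronic energy at ωB97M-V/def2-TZVP on geometries from B3LYP-D3(BJ)/def2-SVP in the gas phase wherever nothing else is named, with each barrier counted from the minimum at the reactant end of the path. The path runs in one stage.

How high is the climb from the open azide to the saddle point? In the calculation, the barrier in electronic energy above the minimum at the reactant end of the path in the gas phase, always with the saddle point and the minima on both sides as optimised at B3LYP-D3(BJ)/def2-SVP, comes to 21.7 kcal/mol at B3LYP-D3(BJ)/def2-SVP, 18.8 kcal/mol at B3LYP-D3(BJ)/6-31G(d), 21.5 kcal/mol at B3LYP-D3(BJ)/def2-TZVP, 21.9 kcal/mol at ωB97X-D/6-311+G(d,p) and 21.0 kcal/mol at ωB97M-V/def2-TZVP. The blind forecast of 22.0 kcal/mol for the barrier in electronic energy above the minimum at the reactant end of the path at ωB97M-V/def2-TZVP//B3LYP-D3(BJ)/def2-SVP in the gas phase lies 1.0 kcal/mol over the calculated value and counts as a hit.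

What happens to that climb once a continuum surrounds the molecule? Four treatments were tried, two for each solvent. Going from the gas phase to a conductor-like polarizable continuum model of toluene at B3LYP-D3(BJ)/def2-SVP, in electronic energy, moves the barrier, counted from the reactant at its lowest located minimum, by 0.8 kcal/mol, which counts as about the same. Going from the gas phase to the SMD (solvation model based on density) continuum model of toluene at B3LYP-D3(BJ)/def2-SVP, in electronic energy, lowers the barrier, counted from the reactant at its lowest located minimum, by 1.5 kcal/mol. Going from the gas phase to a conductor-like polarizable continuum model of acetonitrile at B3LYP-D3(BJ)/def2-SVP, in electronic energy, lowers the barrier, counted from the reactant at its lowest located minimum, by 1.5 kcal/mol. Going from the gas phase to the SMD (solvation model based on density) continuum model of acetonitrile at B3LYP-D3(BJ)/def2-SVP, in electronic energy, lowers the barrier, counted from the reactant at its lowest located minimum, by 2.4 kcal/mol.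

What is left at the end of the path, once the ring has closed? Closing the ring carries a reaction energy of -2.8 kcal/mol in electronic energy between the minima at the two ends of the path at ωB97M-V/def2-TZVP//B3LYP-D3(BJ)/def2-SVP in the gas phase.

Then the geometry of the saddle point, starting with the length of the new bond. The optimised structure has an N3-N7 distance of 1.95 Å at the transition state. The forecast of 1.95 Å for N3-N7 is exactly the calculated value and counts as a hit. The closed ring has an N3-N7 distance of 1.35 Å at the product end of the path.

Now the two atoms that the new bond joins, and after them the bonds themselves. Charges are IAO charges and bond orders are Wiberg bond orders in the IAO basis, at B3LYP-D3(BJ)/def2-SVP. The ring nitrogen appears as N3 with a charge of -0.30 e at the reactant end of the path and N3 with a charge of -0.17 e at the transition state. The terminal azide atom appears as N7 with a charge of -0.13 e at the reactant end of the path and N7 with a charge of -0.07 e at the transition state.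

The three bonds in play come out with a bond order of 0.47 for N3-N7, a bond order of 1.18 for C2-N4 and a bond order of 2.07 for N6-N7. N3-N7 stands at 38% of its change in bond order. As for the look of the transition state, the blind forecast that the transition state would be central does not hold: the saddle point is early.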